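The 4-fluorophenyl member is drawn as `Fc1ccc([C:9]#[N+:7][CH2-:6])cc1.C[C:5](C(F)F)=[O:2]>>C[C@:5]1(C(F)F)[C:9](c2ccc(F)cc2)=[N:7][CH2:6][O:2]1`, the ethyl member as `CC[C:9]#[N+:7][CH2-:6].C[C:5](C(F)F)=[O:2]>>CC[C:9]1=[N:7][CH2:6][O:2][C@@:5]1(C)C(F)F`. Taken from left to right as drawn, each of the two reactions is a 1,3-dipolar cycloaddition of a nitrile ylide to a carbonyl group.

One group separates the two structures: C9 bears a 4-fluorophenyl ring in the 4-fluorophenyl member and an ethyl group in the ethyl member. On the left-hand side of each reaction stand two molecules. One is the nitrile ylide, a chain of C9, N7 and C6 in which C9 is triple-bonded to N7, N7 carries a formal positive charge and the methylene carbon C6 a formal negative charge. The other, the same ketone in both members, has C5 as its carbonyl carbon, doubly bonded to O2 and bearing a methyl group and a difluoromethyl group. On the right-hand side stands one molecule, with a five-membered ring of C5, C9, N7, C6 and O2. Two bonds are new on that side: C9-C5 and C6-O2. C5-O2 drops to a single bond, the carbon-nitrogen triple bond has given way to a carbon-nitrogen double bond, and neither N7 nor C6 carries a formal charge there. The changed group therefore sits directly on an atom whose bonds change: on the left at the end of the ylide chain, on the right on a ring carbon joined to C5 and doubly bonded to N7. Its fluorine stands further off in the 4-fluorophenyl member, on the ring carbon opposite the one attached to C9; in the ethyl member, a methylene carbon separates the methyl carbon from C9.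

Either member's reaction energy is a difference between the separate, relaxed molecules of the two sides: right-hand side less left-hand side; what is compared throughout is the electronic reaction energy at B3LYP-D3(BJ)/def2-SVP; a difference of 1.0 kcal/mol or less is too close to call; above that, the lower reaction energy is the more negative or less positive one; the structures of reactants and products were optimised once, in the gas phase, and both media use them. In the gas phase the 4-fluorophenyl member shows a reaction energy of -58.5 kcal/mol, the ethyl member one of -59.3 kcal/mol: too close to call, the difference being 0.8 kcal/mol. In a conductor-like polarizable continuum model of toluene, -57.3 kcal/mol is computed as the reaction energy of the 4-fluorophenyl member, -58.5 kcal/mol as that of the ethyl member; the difference comes to 1.2 kcal/mol, and the lower value belongs to the ethyl member. On paper, the ethyl member's reaction forwards and the 4-fluorophenyl member's backwards add up to an exchange, whose energy is the ethyl member's reaction energy less the 4-fluorophenyl member's. Between the gas phase and the conductor-like model of toluene the shifts in reaction energy are +1.2 kcal/mol for the 4-fluorophenyl member, +0.8 kcal/mol for the ethyl member; the difference was -0.8 kcal/mol and becomes -1.2 kcal/mol: a change of 0.4 kcal/mol. The count for this class covers 35 pairs built from 33 reactions: the median sizes are 1.2 kcal/mol for the shift of a reaction energy and 0.1 kcal/mol for the change of a difference; in eight pairs out of ten the change stays at 0.3 kcal/mol or less; of 25 pairs with a lower member in the gas phase, that member is still the lower in the conductor-like model of toluene in 23, the other one in none, and the call is too close in 2; the pairs counted for the class include this pair. On a further pair from this class, the difference in the conductor-like model of toluene can be put equal to the one in the gas phase, a rule that is off by 0.3 kcal/mol or less eight times out of ten; in 23 of the 25 ranked pairs the lower member stays the same; a difference changes by 0.1 kcal/mol in the median, a reaction energy on its own shifts by 1.2 kcal/mol: at least twice as much; whether the continuum model is right in itself, these counts do not say. This pair: a change of 0.4 kcal/mol in the difference, outside the 0.3 kcal/mol that covers eight pairs in ten; in the gas phase no lower member can be named, while in the conductor-like model of toluene the ethyl member lies lower.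

How often such an estimate holds was counted on some computed cases of the class; for further cases it may hold less often.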